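Question: for the step `C[CH:3]=[O:2].C/[C:4](N)=[CH:1]\[CH3:5]>>C[CH2:3][O:2][C:4](C)(N)[CH:1]=[CH2:5]`, where along the path does the transition state lie, how high is it, and what can be said on the sequence of the bond changes?

Start from the structures as drawn. The aldehyde `C[CH:3]=[O:2]` carries a methyl group and a hydrogen on its carbonyl carbon C3, which is doubly bonded to O2. The other reactant, `[CH3:5]/[CH:1]=[C:4](\C)N`, has a double bond between C4 and C1. C4 bears an amino group and a methyl group. C1 bears a hydrogen and the methyl carbon C5, and H5 is one of the hydrogens on C5. In the product `[CH2:5]=[CH:1][C:4](C)(N)[O:2][CH2:3]C`, the former H5 sits on C3, O2 links C3 to C4, and C5 is the end of a vinyl group. Two bonds form, H5-C3 and C4-O2. One bond, C5-H5, breaks. C5-C1 rises to a double bond, C4-C1 drops to a single bond, and C3-O2 drops to a single bond. At the transition state the reacting atoms form a ring of six atoms.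

What would one expect from the structures alone? The forecaster pictured the hydrogen leaving the methyl carbon with hydride character. It reasoned that the positive character left behind would spread toward the carbon bearing the amino group, and that the nitrogen lone pair would take it up there. The forecaster argued that the carbonyl oxygen would turn alkoxide-like as the hydrogen arrives, so the oxygen should close onto that carbon only afterwards. The hydrogen transfer was therefore expected to run ahead of the carbon-oxygen bond. The forecaster mistook the C5 methyl group, which is allylic, for an unactivated one, and thought that cleaving a bond to hydrogen there would be costly even with this assistance, so it expected a high climb. It expected the saddle point in the middle of the path, and it expected a single stage with no hidden intermediate.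

Now the calculation. Two conventions come before any value: by bond order is meant the Wiberg bond order in the IAO basis, and what follows is electronic energy at B3LYP-D3(BJ)/def2-SVP in the gas phase wherever nothing else is named, with each barrier counted from the complex of the two partners.

Look at the three bonds that form or break near the reactant end of the path: at 1% of the stretch of the path in which the bonds change the electronic energy at B3LYP-D3(BJ)/def2-SVP in the gas phase is 15.2 kcal/mol above the complex of the two partners, with H5-C3 at 2.01 Å (bond order 0.05), C4-O2 at 2.34 Å (0.04), C5-H5 at 1.12 Å (0.90).

The next thing to look for is the top of the path. The transition state lies at 41% of the stretch of the path in which the bonds change. The climb to it is a barrier in electronic energy above the complex of the two partners at B3LYP-D3(BJ)/def2-SVP in the gas phase that comes to 36.6 kcal/mol. On the same geometries the second functional gives a barrier in electronic energy above the complex of the two partners at ωB97M-V/def2-TZVP//B3LYP-D3(BJ)/def2-SVP in the gas phase that comes to 42.7 kcal/mol. On the height, the blind forecast of 32.0 kcal/mol for the barrier in electronic energy above the complex of the two partners at B3LYP-D3(BJ)/def2-SVP in the gas phase lies 4.6 kcal/mol under the calculated value. The blind forecast that the transition state would be central holds: judged by how far the bond changes have come, the transition state is central.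

How do the three bonds stand relative to one another at the top? There, at the transition state, C5-H5 and H5-C3 are about equally far along, and at the transition state, C4-O2 is less advanced than H5-C3. As for the sequence over the whole path, the blind forecast that H5-C3 would change before C4-O2 along the path has the numbers leaning its way: they put H5-C3 ahead, though not by enough on every measure for a firm call.

Turn to the same three bonds near the product end: at 99% of the stretch of the path in which the bonds change the electronic energy at B3LYP-D3(BJ)/def2-SVP in the gas phase is 15.6 kcal/mol above the complex of the two partners, with H5-C3 at 1.10 Å (bond order 0.91), C4-O2 at 1.57 Å (0.79), C5-H5 at 2.09 Å (0.03).

Concerning the shape of the profile between these ends: the blind forecast that the path would run in one stage holds: the path has a single stage.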